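My first look is through the forecaster's eyes. The forecaster thought of one thing on seeing the structures: a carboxyl carbon that should hop from one nitrogen to its neighbour.

I check that against the drawing. The reactant is `C[C:7](C)=[N:6][N:5](C)[C:3](=O)O`. C3 is the carboxyl carbon. It hangs on N5, the nitrogen that also carries a methyl group. N5 is bonded to N6, and N6 is double-bonded to C7, which bears two methyl groups. The product is `C[C:7](C)=[N+:6]([C:3](=O)O)[N-:5]C`. There the carboxyl group hangs on N6. N6 now carries a formal positive charge and N5 a formal negative one. So two bonds matter. N5-C3 breaks. C3-N6 forms. The two nitrogens stay joined throughout. The three reacting atoms, C3, N5 and N6, make a three-membered ring at the transition state.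

Now the forecaster's reasoning, before any number. The forecaster pictured C3 passing over the nitrogen-nitrogen bond while partly bonded to both nitrogens. It reasoned that such a bridged arrangement should be costly. The forecaster argued that N6 already has a lone pair, so the migration would go toward a nucleophilic centre and would get no electronic help, but that last claim is mistaken: the lone pair can help by attacking the electrophilic carboxyl carbon. The forecaster held that the charge-separated product should lie high with no solvent around it. From that it expected a late transition state. The new bond should then be largely made and the old one clearly stretched. The forecaster thought that both partial bonds would be fairly long, with the forming bond expected to be the shorter of the two. All these costs combined should give a high barrier, in the forecaster's view.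

I commit to that picture and turn to the calculation. Geometry comes up front. The saddle point shows lengths of 1.49 Å for C3-N6 and 1.71 Å for N5-C3 at the transition state. For reference, the path starts from an N5-C3 distance of 1.38 Å at the reactant end of the path and finishes with a C3-N6 distance of 1.47 Å at the product end of the path. The saddle point has a single imaginary frequency of 317i cm-1. In that mode, N5-C3 makes up 88% of the stretching of the two forming and breaking bonds in the imaginary mode.

Next I want to know how far each bond has gone. One note on terms: the bond orders are of Wiberg's kind, in the IAO basis and the charges are IAO charges, at B3LYP-D3(BJ)/def2-SVP. The calculation gives C3-N6 with a bond order of 0.73 at the transition state and N5-C3 with a bond order of 0.51. In terms of progress, C3-N6 has made 84% of its change in bond order, and N5-C3 has made 56% of its change in bond order. On average the two forming and breaking bonds stand at 70% of their change in bond order. The double bond next door is touched as well: the calculation gives C7-N6 with a bond order of 1.62.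

Where does the charge go? The calculation puts N6 with a charge of -0.20 e at the reactant end of the path and N5 with a charge of -0.12 e. At the saddle point it finds N6 with a charge of 0.04 e at the transition state and N5 with a charge of -0.28 e.

Now the energy. A word on conventions: energies are given in electronic energy at M06-2X/def2-TZVP//B3LYP-D3(BJ)/def2-SVP in the gas phase, unless something else is named, and a barrier is counted from the minimum at the reactant end of the path. The calculation gives a reaction energy of 44.2 kcal/mol in electronic energy between the minima at the two ends of the path at M06-2X/def2-TZVP//B3LYP-D3(BJ)/def2-SVP in the gas phase. For the climb itself I look across methods: the same saddle point gives a barrier in electronic energy above the minimum at the reactant end of the path in the gas phase of 54.8 kcal/mol at B3LYP-D3(BJ)/def2-SVP, 56.4 kcal/mol at ωB97M-V/def2-TZVP and 55.3 kcal/mol at M06-2X/def2-TZVP.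

Now I go through the guesses one by one. On the forming bond: the blind forecast of 1.70 Å for C3-N6 at the transition state came out 0.21 Å too long. On the breaking bond: the forecast of 1.85 Å for N5-C3 came out 0.14 Å too long, which counts as a hit. On the place of the saddle point along the path: the blind forecast that the transition state would be late holds: the transition state is late. On the height: the blind forecast of 42.0 kcal/mol for the barrier in electronic energy above the minimum at the reactant end of the path at M06-2X/def2-TZVP//B3LYP-D3(BJ)/def2-SVP in the gas phase came out 13.3 kcal/mol too low.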